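Which bonds change in the step `C[C:8]#[N+:4][O-:2].CN(c1ccccc1)[C:9]#[N:3]>>CN(c1ccccc1)[c:9]1[o:2][n:4][c:8](C)[n:3]1`, and what barrier does the calculation give for it?

In `C[C:8]#[N+:4][O-:2]` a methyl group sits on C8, and C8 is joined by a triple bond to N4. N4 bears a formal positive charge and carries O2, which bears a formal negative charge. In `CN([C:9]#[N:3])c1ccccc1` the nitrile carbon C9 carries an amino nitrogen, and that nitrogen bears a methyl group and a phenyl group. C9 is joined by a triple bond to N3, a terminal nitrogen with no other substituent. None of the reacting atoms carries a hydrogen. The step drawn here, read from left to right, is a 1,3-dipolar cycloaddition of a nitrile oxide to a nitrile.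

The nitrile oxide supplies the chain of three atoms C8, N4 and O2, and the nitrile supplies the pair C9 and N3. Two bonds form, and they tie the ends of the chain to the pair. C8-N3 forms between the carbon with the methyl group and the terminal nitrogen. O2-C9 forms between the negatively charged oxygen and the carbon with the amino nitrogen. C8-N4 drops to a double bond, and N3-C9 drops to a double bond. As drawn, nothing breaks: N4 and O2 stay bonded to each other. At the saddle point the reacting atoms form a ring of five atoms. The product is a neutral oxadiazole whose formal charges are gone: C8 now bears N3 beside its methyl group, and C9 now bears O2 beside its amino nitrogen.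

Electronic energies in the gas phase, barriers from the separated molecules; both levels on geometries from B3LYP-D3(BJ)/def2-SVP. Between B3LYP/def2-SVP and B3LYP-D3(BJ)/def2-SVP this step's barrier moves by -4.9 kcal/mol: from 13.5 kcal/mol to 8.6 kcal/mol. In its class, 56 steps computed alike, the same change comes to -4.9 kcal/mol in the median and to between -5.7 kcal/mol and -4.2 kcal/mol in eight of ten: this step lies inside that span. Add the class's median to a barrier at B3LYP/def2-SVP: in eight of ten or more of these steps the sum lay within 0.8 kcal/mol of the barrier at B3LYP-D3(BJ)/def2-SVP; on a next step of the class allow for as much. On this step itself 13.5 kcal/mol with the median added gives 8.6 kcal/mol, 0.0 kcal/mol from the 8.6 kcal/mol at B3LYP-D3(BJ)/def2-SVP: within that allowance; without the median added the miss is 4.9 kcal/mol; this step is one of the 56 steps counted.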